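Bonds to sort out in `C[C:4]#[C:6][CH2:2][O:3][S:7]c1ccccc1>>C[C:4](=[C:6]=[CH2:2])[S@:7](c1ccccc1)=[O:3]`: C4-S7 has to be made and C2-O3 has to be broken. The step drawn here, read from left to right, is a [2,3]-sigmatropic rearrangement of a propargylic sulfenate to an allenyl sulfoxide. The reactant is an open chain. C4 carries a methyl group and is joined by a triple bond to C6, C6 is singly bonded to the methylene carbon C2, and C2 holds O3. O3 is singly bonded to S7, which bears a phenyl ring and has no other neighbour. C4 and S7, the two atoms that must connect, stand at the ends of this five-atom stretch, with C6, C2 and O3 between them. At the saddle point the reacting atoms form a ring of five atoms. In the product, C4-S7 is the new bond, and C4 now bears the methyl group, S7 and a double bond to C6. C6-C2 rises to a double bond, which makes C2 a terminal methylene end. O3-S7 rises to a double bond, and O3 is bonded to S7 alone. S7 now bears the phenyl ring, O3 and C4, and is drawn as a stereocentre. Counted from the reactant at its lowest located minimum: electronic energies, gas phase, geometries from B3LYP-D3(BJ)/def2-SVP throughout. This step's barrier reads 24.0 kcal/mol at B3LYP/def2-SVP and 22.6 kcal/mol at B3LYP-D3(BJ)/def2-SVP, a move by -1.4 kcal/mol. That move has a median of -2.6 kcal/mol in its class (138 steps computed alike) and runs from -3.9 kcal/mol to -0.5 kcal/mol in eight of ten: this step lies inside that span. The barrier at B3LYP-D3(BJ)/def2-SVP of a next step computed alike is estimated by its barrier at B3LYP/def2-SVP with the class's median added, give or take 2.1 kcal/mol: the sum lay that near in eight of ten or more of the steps counted. With nothing added this step's barriers at B3LYP/def2-SVP and at B3LYP-D3(BJ)/def2-SVP lie 1.4 kcal/mol apart; with the median added the sum reads 21.4 kcal/mol and misses by 1.2 kcal/mol: within the allowance. This step does not belong to the 138 steps counted.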